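What is the barrier of the step `CO[c:2]1[cH:9][cH:1]o[cH:6]1.FC(F)(F)c1cccc([CH:5]=[O:7])c1>>CO[C:2]1=[CH:9][C@H:1]2O[C@@H:6]1[C@H:5](c1cccc(C(F)(F)F)c1)[O:7]2`, and how does that number depend on the kind of energy and the level of theory?

In `CO[c:2]1[cH:9][cH:1]o[cH:6]1` a methoxy group sits on C2, and C2 is bonded to C6, one of the two ring carbons beside the ring oxygen; C1 is the other. In `[O:7]=[CH:5]c1cccc(C(F)(F)F)c1` C5 is the aldehyde carbon, doubly bonded to O7 and attached to an aryl ring with a trifluoromethyl group in the meta position. Two bonds form, C6-C5 and C1-O7. C2-C9 rises to a double bond, and C5-O7 drops to a single bond. The reacting atoms form a ring of six atoms at the transition state, which is exo.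

The step drawn here, read from left to right, is a hetero-Diels-Alder reaction of a diene with a heterodienophile.

One would expect the methoxy group to raise the electron density of the furan ring. The trifluoromethyl group should pull density from the carbonyl and improve the match between the partners. Even so, the forecaster reasoned that a carbonyl was a poor partner next to an alkene, and it thought that the furan ring would pay a heavy price on reacting. The barrier should then exceed that of a furan reacting with an activated alkene. The step would trade the carbonyl pi bond and the character of the furan ring for two sigma bonds, and that trade should release some energy on balance.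

Now for the number. Here the level is ωB97M-V/def2-TZVP//B3LYP-D3(BJ)/def2-SVP in the gas phase, energies are told in electronic energy and a barrier is measured from the separated molecules, save where something else is named. For the saddle point the calculation gives a barrier of 18.8 kcal/mol above the separated molecules, in electronic energy at ωB97M-V/def2-TZVP//B3LYP-D3(BJ)/def2-SVP in the gas phase. The blind forecast of 24.0 kcal/mol for the barrier in electronic energy above the separated molecules at ωB97M-V/def2-TZVP//B3LYP-D3(BJ)/def2-SVP in the gas phase proved 5.2 kcal/mol too high.

The same saddle point carries other numbers in other kinds of energy. With zero-point energy the step has a barrier of 20.2 kcal/mol above the separated molecules, in electronic energy with zero-point energy at ωB97M-V/def2-TZVP//B3LYP-D3(BJ)/def2-SVP in the gas phase. The enthalpy of activation is the heat content of the saddle point minus that of the separated molecules, with zero-point and thermal energy included. The enthalpy figure is a barrier of 19.6 kcal/mol above the separated molecules, in enthalpy at ωB97M-V/def2-TZVP//B3LYP-D3(BJ)/def2-SVP in the gas phase. Free energy brings a barrier of 33.4 kcal/mol above the separated molecules, in free energy (harmonic, 1 atm) at ωB97M-V/def2-TZVP//B3LYP-D3(BJ)/def2-SVP in the gas phase. The treatment of low modes after Grimme gives a barrier of 34.6 kcal/mol above the separated molecules, in free energy (low modes after Grimme, 1 atm) at ωB97M-V/def2-TZVP//B3LYP-D3(BJ)/def2-SVP in the gas phase. Harmonic again, the other standard state yields a barrier of 31.6 kcal/mol above the separated molecules, in free energy (harmonic, 1 M) at ωB97M-V/def2-TZVP//B3LYP-D3(BJ)/def2-SVP in the gas phase. With low modes after Grimme, that standard state yields a barrier of 32.7 kcal/mol above the separated molecules, in free energy (low modes after Grimme, 1 M) at ωB97M-V/def2-TZVP//B3LYP-D3(BJ)/def2-SVP in the gas phase.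

The level of theory is the last thing to vary. On the geometries optimised at B3LYP-D3(BJ)/def2-SVP, the saddle point's and those of the minima on both sides, the barrier in electronic energy above the separated molecules in the gas phase comes to 18.6 kcal/mol at B3LYP-D3(BJ)/def2-SVP, 24.4 kcal/mol at B3LYP/6-31G(d), 17.3 kcal/mol at M06-2X/6-31G(d), 18.9 kcal/mol at ωB97X-D/def2-SVP and 18.8 kcal/mol at ωB97M-V/def2-TZVP. Level by level, set against B3LYP-D3(BJ)/def2-SVP, B3LYP/6-31G(d)//B3LYP-D3(BJ)/def2-SVP raises the barrier, counted from the separated molecules, by 5.8 kcal/mol; both barriers are in electronic energy in the gas phase. Next, set against B3LYP-D3(BJ)/def2-SVP, M06-2X/6-31G(d)//B3LYP-D3(BJ)/def2-SVP lowers the barrier, counted from the separated molecules, by 1.3 kcal/mol; both barriers are in electronic energy in the gas phase. Finally, set against B3LYP-D3(BJ)/def2-SVP, ωB97X-D/def2-SVP//B3LYP-D3(BJ)/def2-SVP moves the barrier, counted from the separated molecules, by 0.3 kcal/mol: the two values count as about the same; both barriers are in electronic energy in the gas phase.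

The step ends with a reaction energy that comes to -2.8 kcal/mol between the separate, relaxed molecules of the two sides, in electronic energy at ωB97M-V/def2-TZVP//B3LYP-D3(BJ)/def2-SVP in the gas phase. The blind forecast of -6.0 kcal/mol for the reaction energy in electronic energy between the separate, relaxed molecules of the two sides at ωB97M-V/def2-TZVP//B3LYP-D3(BJ)/def2-SVP in the gas phase proved 3.2 kcal/mol too low. The path carries a reaction energy that comes to 3.6 kcal/mol between the minima at the two ends of the path, in electronic energy at ωB97M-V/def2-TZVP//B3LYP-D3(BJ)/def2-SVP in the gas phase. The path also shows a reaction energy that comes to 12.4 kcal/mol between the minima at the two ends of the path, in electronic energy at B3LYP-D3(BJ)/def2-SVP in the gas phase.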